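`CC(C)/[CH:4]=[S+:6]/[O-:8].C[C:7](C1CC1)=[CH2:9]>>CC(C)[C@H:4]1[S:6][O:8][C@:7](C)(C2CC2)[CH2:9]1`

`CC(C)/[CH:4]=[S+:6]/[O-:8].C[C:7](c1ccco1)=[CH2:9]>>CC(C)[C@@H:4]1[S:6][O:8][C@@:7](C)(c2ccco2)[CH2:9]1`

One class holds both reactions shown: taken from left to right as drawn, either one is a 1,3-dipolar cycloaddition of a sulfine (a thiocarbonyl oxide) to an alkene.

The cyclopropyl member and the 2-furyl member share their left-hand dipole, the sulfine `CC(C)/[CH:4]=[S+:6]/[O-:8]`, in which C4 carries an isopropyl group and is double-bonded to S6, and S6, formally positive, is bonded to O8, formally negative. The left-hand side of each member also holds an alkene, with a terminal methylene carbon C9 double-bonded to C7, which carries a methyl group. In the cyclopropyl member this alkene is `[CH2:9]=[C:7](C)C1CC1`, in the 2-furyl member `[CH2:9]=[C:7](C)c1ccco1`. The right-hand side of each member is one neutral molecule with a five-membered ring running through C4, S6, O8, C7 and C9: `CC(C)[C@@H:4]1[CH2:9][C@@:7](C)(C2CC2)[O:8][S:6]1` in the cyclopropyl member, `CC(C)[C@H:4]1[CH2:9][C@:7](C)(c2ccco2)[O:8][S:6]1` in the 2-furyl member. In both members, the new bonds are C4-C9 and O8-C7. C4-S6 drops to a single bond, and C9-C7 drops to a single bond. The formal charges on S6 and O8 are gone on the right-hand side. The one group changed from member to member is the substituent on C7: a cyclopropyl group in the cyclopropyl member, a 2-furyl group in the 2-furyl member. On each side that group sits directly on C7, an atom whose bonds change: an alkene carbon on the left, the ring carbon bearing O8 on the right.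

What is compared throughout is the electronic reaction energy in the gas phase; a difference of 1.0 kcal/mol or less is too close to call; above that, the lower reaction energy is the more negative or less positive one; the same structures, those optimised at B3LYP-D3(BJ)/def2-SVP, are used at both levels; both reaction energies are defined alike: the difference between the separate, relaxed molecules of the two sides, with the left-hand side subtracted. At M06-2X/def2-TZVP the reaction energy of the cyclopropyl member is -39.0 kcal/mol and that of the 2-furyl member -34.6 kcal/mol, so that the cyclopropyl member lies 4.4 kcal/mol lower. At ωB97M-V/def2-TZVP, -38.6 kcal/mol is computed as the reaction energy of the cyclopropyl member, -35.2 kcal/mol as that of the 2-furyl member: a difference of 3.4 kcal/mol, and the cyclopropyl member lies lower. The difference, the 2-furyl member's reaction energy less the cyclopropyl member's, is what a formal exchange would cost or give: the 2-furyl member's reaction forwards together with the cyclopropyl member's backwards. From M06-2X/def2-TZVP to ωB97M-V/def2-TZVP, +0.4 kcal/mol is the shift of the cyclopropyl member's reaction energy and -0.6 kcal/mol that of the 2-furyl member's; with its sign, the difference is +4.4 kcal/mol before and +3.4 kcal/mol after the change, 1.0 kcal/mol apart. In this class, where 480 pairs of 376 reactions are counted, 0.3 kcal/mol is the median size of a difference's change, 0.6 kcal/mol that of a reaction energy's shift; in eight pairs out of ten the change is 0.7 kcal/mol or less; 354 pairs can be ranked at M06-2X/def2-TZVP, and at ωB97M-V/def2-TZVP the ranking is unchanged in 334, reversed in none and lost, as too close, in 20; that count includes this pair. For a pair of the class that was not counted, no correction is applied: the difference at M06-2X/def2-TZVP is taken over at ωB97M-V/def2-TZVP, and eight times out of ten that misses by 0.7 kcal/mol or less; of the 354 ranked pairs the ranking survives in 334; for a single reaction energy the median shift is 0.6 kcal/mol, two times the difference's 0.3 kcal/mol or more; agreement between the two settings is counted; the accuracy of either level is a separate matter. Carried over unchanged, this pair's difference would be off by 1.0 kcal/mol, outside the 0.7 kcal/mol allowed; at M06-2X/def2-TZVP as at ωB97M-V/def2-TZVP, the lower reaction energy belongs to the cyclopropyl member.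

How often such an estimate holds was counted on some computed cases of the class; for further cases it may hold less often.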